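`C#[C:3][CH2:4][O:9][N:7]=O`

I begin with the bonds. N7-C3 forms. C4-C3 breaks. O9-N7 breaks. That is the whole list of bonds made and lost, and I write it down so that I keep to it.

Now the molecule itself. The reactant is `C#[C:3][CH2:4][O:9][N:7]=O`. C3 is the inner carbon of the alkyne. It carries the methylene carbon C4. C4 is bonded to O9, and O9 is bonded to N7, which holds a terminal oxygen by a double bond. I trace the chain from C3 to C4 to O9 to N7. The new bond N7-C3 closes that chain on itself, so the reacting atoms form a ring of four atoms at the transition state.

The products are `[O:9]=[CH2:4]` and `C#[C:3][N:7]=O`. C4 and O9 leave as one fragment. C4-O9 rises to a double bond, as the drawn structures show. N7 ends up on the alkyne carbon, where C4 used to sit. In effect the nitroso group changes its partner, and the methylene with its oxygen is cut out from between.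

My questions are these. How do the three bonds stand at a point near the start of the stretch? Where on the path does the transition state lie? Do N7-C3 and C4-C3 change together or one after the other? How high is the barrier?

I fix my terms, and I do it once. For the bonds, by bond order is meant the Wiberg bond order in the IAO basis. For the energies, unless something else is named, an energy here is an electronic energy at B3LYP-D3(BJ)/def2-SVP in the gas phase, and a barrier is counted from the minimum at the reactant end of the path.

I walk the path from the reactant end. I look at the four reacting atoms and ask how long each changing bond is. The calculation finds that 26% into the stretch of the path in which the bonds change, the electronic energy at B3LYP-D3(BJ)/def2-SVP in the gas phase stands at 20.4 kcal/mol above the minimum at the reactant end of the path; N7-C3 is 2.35 Å long (bond order 0.06), C4-C3 is 1.48 Å long (1.03), O9-N7 is 1.65 Å long (0.74).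

Next I want the top of the path. Where is it? On the computed path the transition state lies at 69% of the stretch of the path in which the bonds change. What does the ring look like there? I read the three bonds again at the saddle point, where 69% into the stretch of the path in which the bonds change, the electronic energy at B3LYP-D3(BJ)/def2-SVP in the gas phase stands at 53.0 kcal/mol above the minimum at the reactant end of the path; N7-C3 is 1.75 Å long (bond order 0.63), C4-C3 is 1.87 Å long (0.49), O9-N7 is 2.06 Å long (0.28).

Now the height. The climb comes out as a barrier of 53.0 kcal/mol in electronic energy above the minimum at the reactant end of the path at B3LYP-D3(BJ)/def2-SVP in the gas phase. A single-point energy on the same geometry yields a barrier of 59.6 kcal/mol in electronic energy above the minimum at the reactant end of the path at ωB97M-V/def2-TZVP//B3LYP-D3(BJ)/def2-SVP in the gas phase.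

I go on past the top. What I look at now is the separation of the two fragments: the distance from C4 to C3, the distance from O9 to N7, and the contact of N7 with C3. On the product side, 76% into the stretch of the path in which the bonds change, the electronic energy at B3LYP-D3(BJ)/def2-SVP in the gas phase stands at 51.4 kcal/mol above the minimum at the reactant end of the path; N7-C3 is 1.68 Å long (bond order 0.74), C4-C3 is 1.99 Å long (0.33), O9-N7 is 2.11 Å long (0.19).

One question is left, the one about C3. This carbon takes on N7 and gives up C4 in the same step. How are these two changes placed along the path? For the new bond, N7-C3 reaches half of its change at 68% of the stretch of the path in which the bonds change. For the bond it replaces, C4-C3 reaches half of its change at 68% of that stretch. As for their sequence, along the path N7-C3 and C4-C3 change together.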